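`C[C@@H:8]1[C:2](=O)[O:4][CH2:5][CH:9]=[C:3]1Cl`

Student: One saddle point, and I keep seeing several barriers for it: what does "the barrier" mean for this step?

Tutor: Let us start with the bonds. Two bonds have to break, C8-C2 and C5-O4. Three others rise to a double bond, namely C8-C3, C9-C5 and O4-C2, and C3-C9 drops to a single bond. The reactant, `C[C@@H:8]1[C:2](=O)[O:4][CH2:5][CH:9]=[C:3]1Cl`, is a ring of six atoms. C8 carries a methyl group and C3 carries a chlorine. C2 carries the carbonyl oxygen and is bonded to O4, so these three atoms leave as carbon dioxide, `O=C=O`. C8, C3, C9 and C5 remain as a chain of four carbons, the diene `C=C/C(Cl)=C\C`.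

The step drawn here, read from left to right, is a retro-hetero-Diels-Alder loss of carbon dioxide from a 3,6-dihydro-2-pyranone to a diene.

Two things are open now. How high above the reactant does the saddle point lie? And what happens to that height when the geometries stay as they are and the method for the energy is exchanged?

A height needs a convention, so let us fix one. Barriers are counted from the reactant at its lowest located minimum; unless something else is named they are given in electronic energy, in the gas phase, at ωB97M-V/def2-TZVP//B3LYP-D3(BJ)/def2-SVP. Under that convention, the calculation assigns the step a barrier in electronic energy above the reactant at its lowest located minimum at ωB97M-V/def2-TZVP//B3LYP-D3(BJ)/def2-SVP in the gas phase that comes to 50.2 kcal/mol.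

That is one number for this saddle point, and your several barriers come from exchanging the method on the same structures. With the saddle point and the minima on both sides kept as optimised at B3LYP-D3(BJ)/def2-SVP, the barrier in electronic energy above the reactant at its lowest located minimum in the gas phase comes to 44.1 kcal/mol at B3LYP-D3(BJ)/def2-SVP, 43.2 kcal/mol at B3LYP-D3(BJ)/6-31G(d), 52.0 kcal/mol at ωB97X-D/def2-SVP, 48.9 kcal/mol at ωB97X-D/def2-TZVP and 50.2 kcal/mol at ωB97M-V/def2-TZVP.

Each entry can also be set against the level at which the geometries were optimised, so take the comparisons one at a time. In electronic energy in the gas phase, the change from B3LYP-D3(BJ)/def2-SVP to B3LYP-D3(BJ)/6-31G(d)//B3LYP-D3(BJ)/def2-SVP moves the barrier, counted from the reactant at its lowest located minimum, by 0.9 kcal/mol, which counts as about the same. For the second comparison, in electronic energy in the gas phase, the change from B3LYP-D3(BJ)/def2-SVP to ωB97X-D/def2-SVP//B3LYP-D3(BJ)/def2-SVP raises the barrier, counted from the reactant at its lowest located minimum, by 7.9 kcal/mol. For the third, in electronic energy in the gas phase, the change from B3LYP-D3(BJ)/def2-SVP to ωB97X-D/def2-TZVP//B3LYP-D3(BJ)/def2-SVP raises the barrier, counted from the reactant at its lowest located minimum, by 4.8 kcal/mol.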